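How high is the barrier in `CO[C:3](=O)[C@:4]1(C)[CH:1]=[CH:7][C:5](C=O)=[CH:8]1>>CO[C:3](=O)[C@@H:8]1[C:4](C)=[CH:1][CH:7]=[C:5]1C=O`, and what does its transition state look like?

Start with what the forecaster could see, and what it could not. It could see the structures, the bonds that change, the level, the medium and what was asked. It could see no number of the calculation.

Let us read the drawing one atom at a time. The reactant is built on a ring of five carbons. Going round that ring we meet C4, C1, C7, C5 and C8, and C8 is joined back to C4. C4 carries a methyl group and the ester group, whose carbonyl carbon is C3. C5 carries the formyl group. The two ring double bonds are C1-C7 and C5-C8. Now look across the arrow. C3 is bonded to C8, which keeps its hydrogen, and C4 keeps its methyl group. So C3-C8 forms and C3-C4 breaks. C4-C1 and C5-C7 rise to double bonds, while C8-C5 and C7-C1 drop to single bonds.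

The step drawn here, read from left to right, is a [1,5]-sigmatropic shift of an acyl group around a cyclopentadiene ring.

What would somebody with only this drawing make of it? The forecaster reasoned that the carbonyl carbon C3 would offer a low-lying empty orbital able to bridge both ring ends. It expected this to make the migration easier. The forecaster thought the methyl group would help C4 carry partial positive character as the bond to C3 loosened. The forecaster argued that the formyl group would accept electron density and lower the cost again. The forecaster concluded that these effects would fix its figure for the barrier.

For the geometry, a bridged migration should be nearly symmetric. The forecaster expected C3 to sit roughly equidistant from C4 and C8. It expected both partial bonds to be stretched beyond a normal single bond. The forecaster reasoned that the breaking bond would be slightly shorter than the forming one, since C4 was the methyl-bearing quaternary centre. Reactant and product should be conjugated dienes of similar energy, and the forecaster concluded that the transition state would lie midway.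

Now to the calculation. From here on, energies are given in electronic energy at B3LYP-D3(BJ)/def2-SVP in the gas phase and a barrier is counted from the minimum at the reactant end of the path, unless something else is named.

Does the surrounding medium matter for the climb? In the calculation, at B3LYP-D3(BJ)/def2-SVP, in electronic energy, the SMD (solvation model based on density) continuum model of acetonitrile in place of the gas phase moves the barrier, counted from the reactant at its lowest located minimum, by 0.3 kcal/mol: the two values count as about the same. Likewise, at B3LYP-D3(BJ)/def2-SVP, in electronic energy, the SMD (solvation model based on density) continuum model of toluene in place of the gas phase moves the barrier, counted from the reactant at its lowest located minimum, by 0.2 kcal/mol: the two values count as about the same.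

Now the height of the climb itself. It comes out as a barrier of 24.4 kcal/mol in electronic energy above the minimum at the reactant end of the path at B3LYP-D3(BJ)/def2-TZVP//B3LYP-D3(BJ)/def2-SVP in the gas phase. Next comes a barrier of 24.6 kcal/mol in electronic energy above the minimum at the reactant end of the path at M06-2X/6-311+G(d,p)//B3LYP-D3(BJ)/def2-SVP in the gas phase. Beside these stands a barrier of 22.4 kcal/mol in electronic energy above the minimum at the reactant end of the path at PBE0-D3(BJ)/def2-TZVP//B3LYP-D3(BJ)/def2-SVP in the gas phase. Finally there is a barrier of 24.0 kcal/mol in electronic energy above the minimum at the reactant end of the path at B3LYP-D3(BJ)/def2-SVP in the gas phase. The blind forecast of 27.0 kcal/mol for the barrier in electronic energy above the minimum at the reactant end of the path at B3LYP-D3(BJ)/def2-SVP in the gas phase turned out 3.0 kcal/mol too high.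

Lengths are the next question. The optimised structures have C3-C8 measuring 1.53 Å at the product end of the path and C3-C8 measuring 1.90 Å at the transition state. The forecast of 2.25 Å for C3-C8 turned out 0.35 Å too long.

Turn to the other partner of the migrating carbon. Here the optimised structures have C3-C4 measuring 1.54 Å at the reactant end of the path and C3-C4 measuring 1.89 Å at the transition state. The forecast of 2.15 Å for C3-C4 turned out 0.26 Å too long. Set side by side, C3-C8 at the transition state, 1.90 Å, and C3-C4, 1.89 Å, are about the same.

Lengths tell us where the atoms are, and bond orders tell us how far the bonding has moved. By bond order is meant the Wiberg bond order in the IAO basis, by charge the IAO charge. The two bonds to the migrating carbon appear with C3-C8 with a bond order of 0.42 at the transition state and C3-C4 with a bond order of 0.44. Inside the ring the calculation has C4-C1 with a bond order of 1.27 and C5-C7 with a bond order of 1.33. The remaining pair of ring bonds appears with C8-C5 with a bond order of 1.30 and C7-C1 with a bond order of 1.51.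

How far has each bond come? C3-C8 has made 44% of its change in bond order, and C3-C4 has made 52% of its change in bond order. On average the two forming and breaking bonds stand at 48% of their change in bond order, and the path has a synchronicity of 0.92 at the transition state. Along the path the bonds change in one stage. The blind forecast that the transition state would be central holds: the transition state is central.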